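`Br[C:1]#[N+:9][O-:7].CS(=O)(=O)/[CH:3]=[CH:6]/C`

I start with the ring. Five atoms carry the change: C1, N9, O7, C3 and C6. I write the reaction down and read them off: `Br[C:1]#[N+:9][O-:7].CS(=O)(=O)/[CH:3]=[CH:6]/C>>CS(=O)(=O)[C@H:3]1[O:7][N:9]=[C:1](Br)[C@@H:6]1C`. As drawn, from left to right, this step is a 1,3-dipolar cycloaddition of a nitrile oxide to an alkene.

On the left, C1 bears the bromine and is triple-bonded to N9. N9 carries the formal plus charge. O7 is bonded to N9 and carries the formal minus charge. That is one partner. In the other partner, C3 and C6 are joined by the double bond. C3 holds the methylsulfonyl group. C6 holds the methyl group.

On the right, the two partners are one molecule. I trace its ring atom by atom: C1 to N9, N9 to O7, O7 to C3, C3 to C6, C6 back to C1. Two bonds form, then: C1-C6 and O7-C3. The bromine stays on C1. The methylsulfonyl group stays on C3. The methyl group stays on C6. C6-C3 drops to a single bond. C1-N9 is drawn triple on the left and double on the right.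

That settles the drawing. Now I fix my terms for the numbers. Energies are given in electronic energy at B3LYP-D3(BJ)/def2-SVP in the gas phase and a barrier is counted from the complex of the two partners, unless something else is named. Bond orders are Wiberg bond orders in the IAO basis.

I take the two new bonds by their atoms. How far apart are C1 and C6, and O7 and C3, near the start of the stretch? 3% into the stretch of the path in which the bonds change, the electronic energy at B3LYP-D3(BJ)/def2-SVP in the gas phase stands at 9.0 kcal/mol above the complex of the two partners; C1-C6 is 2.56 Å long (bond order 0.06), O7-C3 is 2.63 Å long (0.05).

Next I want the top of the path. Where does the transition state lie? The transition state comes at 29% of the stretch of the path in which the bonds change.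

I commit to that place and move on to its height. How high does the transition state stand? The climb comes out as a 13.2 kcal/mol barrier at B3LYP-D3(BJ)/def2-SVP in the gas phase, in electronic energy, above the complex of the two partners. Beside it stands a 16.7 kcal/mol barrier at ωB97M-V/def2-TZVP//B3LYP-D3(BJ)/def2-SVP in the gas phase, in electronic energy, above the complex of the two partners.

Now I want the position of that saddle point. Is the transition state early or late? Early or late is judged here by the bond orders: on average the two forming bonds have come 24% of their way at the transition state (early under 40%, late over 60%), which makes it early; the place on the way, in per cent of the stretch, is a second measure. Along the path the bonds change in one stage.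

I look at C1-C6 and O7-C3 once more, now near the close of the stretch. 96% into the stretch of the path in which the bonds change, the electronic energy at B3LYP-D3(BJ)/def2-SVP in the gas phase stands at 30.5 kcal/mol below the complex of the two partners; C1-C6 is 1.55 Å long (bond order 0.96), O7-C3 is 1.64 Å long (0.85). The path goes on beyond the point at 96% of that stretch: the energy there is still 12.4 kcal/mol above the minimum at the product end of the path. The step carries a reaction energy of -42.9 kcal/mol at B3LYP-D3(BJ)/def2-SVP in the gas phase, in electronic energy, between the minima at the two ends of the path. For steps much like this one the more reliable ωB97M-V/def2-TZVP puts the reaction energy about 7 kcal/mol lower than B3LYP-D3(BJ)/def2-SVP does, which would make it about -50 kcal/mol for this step.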